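What does one ring, held off the reacting carbon by a methylene group, do to this step? I begin with the drawing: `c1coc(C[C:9][F:2])c1.CC[SiH3:6]>>CC[SiH2:6][C@H:9](Cc1ccco1)[F:2]`. Carbon C9 has two neighbours as drawn, F2 and the methylene carbon. The partner is the silane `CC[SiH3:6]`, with Si6 and its hydrogen H6. C9-Si6 forms, C9-H6 forms and Si6-H6 breaks, so two bonds form and one breaks. That drawing belongs to the 2-furyl member, `F[C]Cc1ccco1`. Its ring has five atoms, one of them oxygen, and the methylene carbon hangs on the ring carbon beside that oxygen. The 3-fluorophenyl member brings `F[C]Cc1cccc(F)c1` to the same silane. Its ring has six carbons, with the fluorine meta to the methylene group.

I locate the change. The methylene carbon sits next to C9, and the ring hangs on the methylene carbon, so no ring atom gains or loses a bond. Two questions are open. Does the barrier shift? And do the bonds around C9 look alike in the two transition states?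

I take the energy now: unless something else is named, barriers are counted from the separated molecules and given in electronic energy, in the gas phase, at ωB97M-V/def2-TZVP//B3LYP-D3(BJ)/def2-SVP. From the 3-fluorophenyl member to the 2-furyl member the barrier in electronic energy above the separated molecules at ωB97M-V/def2-TZVP//B3LYP-D3(BJ)/def2-SVP in the gas phase goes up by 1.7 kcal/mol, from -4.2 kcal/mol to -2.5 kcal/mol.

On to the transition states, where I need one definition: by bond order is meant the Wiberg bond order in the IAO basis, at B3LYP-D3(BJ)/def2-SVP. The changed group stands nearest to C9, and I stay at that atom. I start with the bond to silicon. C9-Si6 at the transition state of the 3-fluorophenyl member, 2.50 Å, is shorter than that bond at the transition state of the 2-furyl member, 2.72 Å. Then the hydrogen arriving at the same carbon. C9-H6 at the transition state of the 2-furyl member, 2.10 Å, is longer than that bond at the transition state of the 3-fluorophenyl member, 1.96 Å. Now the bond that breaks, and the evenness of the whole change. The two members are about the same in the Si6-H6 distance and the synchronicity, all at the transition state.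

How far have the three bonds come? The mean share of their change in bond order that the three forming and breaking bonds have made at the transition state of the 2-furyl member, 12%, is smaller than that at the transition state of the 3-fluorophenyl member, 19%. I place that on the path: the transition state is early in both members. Next I look inside each member, at the two bonds that share H6. Si6-H6 and C9-H6 are about equally far along at the transition state of the 3-fluorophenyl member. At the transition state of the 2-furyl member, Si6-H6 and C9-H6 are about equally far along.

Where does the step end? The reaction energy in electronic energy between the separate, relaxed molecules of the two sides at ωB97M-V/def2-TZVP//B3LYP-D3(BJ)/def2-SVP in the gas phase for the 3-fluorophenyl member, -82.6 kcal/mol, and that for the 2-furyl member, -83.0 kcal/mol, are about the same.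

One question is left. Does the barrier go with the C9-Si6 distance in this pair?

In this pair the lower barrier in electronic energy above the separated molecules at ωB97M-V/def2-TZVP//B3LYP-D3(BJ)/def2-SVP in the gas phase goes with the shorter C9-Si6 distance at the transition state.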